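Look at the groups around the reacting atoms in `FC(F)/[N:4]=[CH:1]/[O:3][c:9]1ccccc1>>FC(F)[N:4]([CH:1]=[O:3])[c:9]1ccccc1`. What sits on N4? A difluoromethyl group, whose carbon carries two fluorines and one hydrogen. C1 carries one hydrogen. C9 is a carbon of a phenyl ring. As drawn, from left to right, this step is a Chapman rearrangement. What is the molecule on the left? It is an imidate: N4 is joined to C1 by a double bond, C1 is joined to O3 by a single bond, and O3 holds the phenyl ring through C9. And the molecule on the right? It is a formamide: C1 is a formyl carbon with a double bond to O3, and N4 has three single bonds, to C1, to C9 and to the carbon of the difluoromethyl group. Which bonds are new and which are gone? C9-N4 forms and C9-O3 breaks: C9 passes from one end of the three-atom chain through O3, C1 and N4 to the other. Inside that chain, O3-C1 rises to a double bond and C1-N4 drops to a single bond. Reaction energies are differences between the reactant and the product, each at its lowest located minimum; both levels are run on one set of geometries, from B3LYP-D3(BJ)/def2-SVP; all energies are electronic energies in the gas phase. This step's reaction energy is -19.1 kcal/mol at B3LYP-D3(BJ)/def2-SVP and -17.3 kcal/mol at B3LYP-D3(BJ)/def2-TZVP: the reaction energy shifts by +1.8 kcal/mol. In this class, with 151 steps counted, shifts run from +0.2 kcal/mol to +1.6 kcal/mol in eight cases of ten, with a median of +1.0 kcal/mol; this step, one of those counted, lies over that span. With a further step of this class in hand, the estimate of the reaction energy at B3LYP-D3(BJ)/def2-TZVP is the value at B3LYP-D3(BJ)/def2-SVP plus 1.0 kcal/mol; 0.8 kcal/mol is the margin, that span's farthest reach from its median; such a margin covers the move from one level to the other and says nothing of the error left at the second. Worked on this step, -19.1 kcal/mol plus 1.0 kcal/mol makes -18.1 kcal/mol, where B3LYP-D3(BJ)/def2-TZVP gives -17.3 kcal/mol; the difference, 0.8 kcal/mol, is inside the margin; a step beyond the span's end nearer the median can still lie inside the margin, which is the span's longer side.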